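`[O:9]=[CH2:8].C[CH2:5][NH:3]NN`

Two bonds have to be made in this reaction, C8-N3 and C5-O9, and one has to be given up, C5-N3. The partners are formaldehyde, `[O:9]=[CH2:8]`, and an ethyl-substituted chain of three nitrogen atoms, `C[CH2:5][NH:3]NN`. In the product, `C[CH2:5][O:9][CH2:8][NH:3]NN`, the carbonyl unit stands between the ethyl carbon and the nitrogen that used to carry it. The whole change reads `[O:9]=[CH2:8].C[CH2:5][NH:3]NN>>C[CH2:5][O:9][CH2:8][NH:3]NN`.

The drawn structures fix the connectivity of the event. N3 is bonded to C5 in the reactant and to C8 in the product. O9 is bonded to C8 throughout and acquires C5 as a second neighbour. The double bond C8-O9 drops to a single bond. The four reacting atoms, N3, C8, O9 and C5, are joined in a ring of four atoms at the transition state. The terminal methyl group and the two outer nitrogen atoms keep their bonds as drawn.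

What the drawings leave open can be put as three questions. Where on the path does the transition state lie? Do the changing bonds move together or in sequence? How high is the barrier, and how does it depend on the level at which the energy is evaluated?

Two conventions are needed in advance. For the energies, unless something else is named, an energy here is an electronic energy at B3LYP-D3(BJ)/def2-SVP in the gas phase, and a barrier is counted from the complex of the two partners. For the electronic description, bond orders are Wiberg bond orders in the IAO basis and charges are IAO charges.

On the sequence, the calculation is explicit for the two new bonds: along the path C8-N3 changes before C5-O9. For the new bond to nitrogen and the old one it is equally explicit: along the path C8-N3 changes before C5-N3. How many stages does this amount to? In the computed profile, along the path the bonds change in one stage.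

The place to inspect next is the top of the profile, where the ethyl carbon C5 stands between its old partner N3 and its new partner O9, and where the state of the link from C8 to N3 can be read beside them. There, 72% into the stretch of the path in which the bonds change, the electronic energy at B3LYP-D3(BJ)/def2-SVP in the gas phase stands at 63.7 kcal/mol above the complex of the two partners; C8-N3 is 1.50 Å long (bond order 0.89), C5-O9 is 2.17 Å long (0.37), C5-N3 is 2.15 Å long (0.41). This point is the saddle point itself, as the transition state comes at 72% of the stretch of the path in which the bonds change. As to its character, judged by how far the bond changes have come, the transition state is late.

This gives the path a barrier of 63.7 kcal/mol in electronic energy above the complex of the two partners at B3LYP-D3(BJ)/def2-SVP in the gas phase. A single-point evaluation on the same geometries yields a barrier of 66.6 kcal/mol in electronic energy above the complex of the two partners at ωB97M-V/def2-TZVP//B3LYP-D3(BJ)/def2-SVP in the gas phase.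

What remains to be looked at is the product end of the stretch. The quantities of interest are the distance that C5 still has to cover toward O9, what is left between C5 and N3, and the energy of the system at that stage. At this end, 99% into the stretch of the path in which the bonds change, the electronic energy at B3LYP-D3(BJ)/def2-SVP in the gas phase stands at 31.5 kcal/mol above the complex of the two partners; C8-N3 is 1.45 Å long (bond order 1.00), C5-O9 is 1.73 Å long (0.83), C5-N3 is 2.38 Å long (0.06).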